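A sulfoxide and an amide sit at the two ends of a two-carbon link, and the reacting atoms lie along that link: `CC(=O)N(C)[CH2:2][CH2:7][S@:1](C)=[O:9]>>CC(=O)N(C)[CH:2]=[CH2:7].C[S:1][OH:9]`. As drawn, from left to right, this step is a sulfoxide syn elimination.

On the left stands one molecule, `CC(=O)N(C)[CH2:2][CH2:7][S@:1](C)=[O:9]`. The amide nitrogen, which bears an acetyl group, sits on C2, and the sulfoxide sulfur S1 sits on C7. C2 and C7 are both methylene carbons, and H2 is one of the two hydrogens on C2. Besides C7 and O9, S1 carries a methyl group, and it is drawn with a defined configuration.

On the right stand two molecules. The first, `[CH2:7]=[CH:2]N(C)C(C)=O`, is an amide with a vinyl group on nitrogen: C2 is the vinyl carbon joined to nitrogen, and C7 is the terminal methylene. The second, `CSO`, is a small molecule in which sulfur bears a methyl group and a hydroxyl group.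

The new bond on the product side is H2-O9, and it completes that hydroxyl group. C2-H2 breaks and C7-S1 breaks. The oxygen on sulfur is drawn with a double bond to sulfur on the left and a single bond on the right. C2-C7 rises to a double bond.

Both reaction energies are taken between the separate, relaxed molecules of the two sides, the reactant side's energy being taken off the product side's; the geometries, the harmonic frequencies and the energies all come from one level, B3LYP-D3(BJ)/def2-SVP in the gas phase; the class is one in which one molecule becomes two; 298.15 K, every species an ideal gas at 1 atm. This step has an electronic reaction energy of 9.3 kcal/mol; in free energy it stands at -5.5 kcal/mol: a correction of -14.8 kcal/mol. One molecule ends as two, so vibration has turned into free motion: the entropy term alone comes to -12.7 kcal/mol; the remaining -2.1 kcal/mol of the correction comes from zero-point energy and thermal enthalpy. Across all classes, over 8,144 computed steps in which one molecule becomes two (none larger than 24 non-hydrogen atoms), the middle one of the corrections is -15.1 kcal/mol; four in five stay between -17.1 kcal/mol and -13.3 kcal/mol; for a similar step of a class not counted here: take 15.1 kcal/mol off its electronic reaction energy; margin 2.0 kcal/mol. That margin comes from the steps counted, most of which lose a small molecule, and does not hold for every class: many steps that split a molecule take off about 18 kcal/mol. Narrowed to this class (93 counted steps) the median correction is -15.5 kcal/mol and four in five fall between -17.1 kcal/mol and -14.4 kcal/mol; the step told here stands inside that range. The reaction energy in free energy of a further step of this class is estimated by its electronic reaction energy less 15.5 kcal/mol, the margin being 1.6 kcal/mol, as far as that range reaches from the median; such a margin covers the correction alone and says nothing of how accurate either reaction energy is. Worked on this step, the rule by the count of molecules gives -5.8 kcal/mol; computed: -5.5 kcal/mol; 0.3 kcal/mol apart, inside the count's margin of 2.0 kcal/mol. The class's rule on this step: 9.3 kcal/mol less 15.5 kcal/mol gives -6.2 kcal/mol, 0.7 kcal/mol from the computed -5.5 kcal/mol, inside the class's margin of 1.6 kcal/mol; on this step the rule by the count of molecules is the closer of the two. Oxidised sulfur needs a larger basis than def2-SVP. With the geometries unchanged, a better level, ωB97M-V/def2-TZVP, gives this step an electronic reaction energy of +16.4 kcal/mol.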